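How high is the barrier for this step, `[C@H]1(O[C@H](/C=C/[C:9]#[CH:6])[C@@H](O)[C@H]1O)n1c2c(nc1)c(N)ncn2.C1CCCCC1[N:2]=[N+:5]=[N-:4]>>c1(N)ncnc2c1ncn2[C@@H]1O[C@H](/C=C/[c:9]2[n:2](C3CCCCC3)[n:5][n:4][cH:6]2)[C@H]([C@H]1O)O`, and how long are the forming bonds at the transition state?

The forecaster thought that the azide would add across the terminal alkyne in one concerted step. The forecaster was given the drawings, the changing bonds, the method and what was asked, and no number.

This is a cycloaddition of an azide to a terminal alkyne that gives the 1,5-triazole.

Look at your drawing with me. C6 is the terminal alkyne carbon and bears the hydrogen, while C9 is joined to the carbon-carbon double bond. In the azide, N2 bears the cyclohexyl ring, N5 is the central nitrogen and N4 is the terminal one. C6-N4 and C9-N2 form. The product holds a five-membered triazole ring.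

Now let us follow the forecaster on the barrier. The forecaster reasoned that the cost would come mainly from bending the azide and the alkyne out of their linear shapes. It expected little early compensation from bond formation. It thought the conjugated vinyl group should lower the barrier slightly, since that group would delocalise electron density and make the alkyne easier to distort. The forecaster expected a cost on the other side from setting the alkenyl group next to the secondary cyclohexyl group. It also reasoned that dispersion contacts between the partners would be partly lost in the compact approach geometry, and that this would cost some energy.

Then come the lengths. The forecaster expected C9-N2 to be the longer of the forming bonds, since that pairing would join a substituted carbon to a nitrogen with a branched alkyl group. It thought the unhindered terminal carbon C6 could approach N4 more closely. It also argued that the vinyl group could stabilise developing character at C9 during the bonding of C6.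

Let us turn to the calculation.

The geometries and energies rest on a neural network potential named OrbMol v2. The potential mimics ωB97M-V with def2-TZVPD. Energies and geometries both include a correction from a small network trained on similar steps at the potential's target DFT level.

Numbers mean gas-phase electronic energy, measured from the two partners' complex.

For your step the calculation shows a barrier of 23.8 kcal/mol, and the blind forecast of 24.0 kcal/mol for the barrier ended up 0.2 kcal/mol too high. The drawn step also carries a -69.7 kcal/mol reaction energy, between the two end minima. One conformer and arrangement of the partners was followed, and a lower one is not ruled out.

Next we can look at the bonds themselves, and here one definition is needed. GFN2-xTB supplied the Wiberg bond orders and the charges. The forming bonds show a C6-N4 bond order of 0.32 at the saddle point and a C9-N2 bond order of 0.24. The alkyne bond and the bonds of the azide chain carry a C6-C9 bond order of 2.51, an N2-N5 bond order of 1.49 and an N5-N4 bond order of 2.05. For comparison, the new bonds appear as C6-N4 measuring 1.35 Å at the product end and C9-N2 measuring 1.36 Å at the product end of the path.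

That leaves your question on the saddle point itself, and we can take it one bond at a time. The optimised structure has C6-N4 measuring 2.09 Å at the saddle, and the forecast of 2.15 Å for C6-N4 proved 0.06 Å too long. On the substituted side it has a C9-N2 separation of 2.15 Å in the transition state, and the forecast of 2.20 Å for C9-N2 turned out 0.05 Å too long.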